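`C/[CH:1]=[CH:3]/[CH:4]=[CH2:8].N#C[C:9]#[C:2]C#N>>C[C@H:1]1[CH:3]=[CH:4][CH2:8][C:9](C#N)=[C:2]1C#N`

`COC/[CH:1]=[CH:3]/[CH:4]=[CH2:8].N#C[C:9]#[C:2]C#N>>COC[C@H:1]1[CH:3]=[CH:4][CH2:8][C:9](C#N)=[C:2]1C#N`

Read from left to right, both reactions drawn here are of one class: each is a Diels-Alder reaction with an alkyne as the dienophile.

The two structures differ in one group: C1 carries a methyl group in the methyl member and a methoxymethyl group in the methoxymethyl member. This group stands directly on C1, an atom that gains a new bond in the reaction. In the methoxymethyl member, a methylene carbon joins C1 to an oxygen atom, and that oxygen bears a methyl group. Each diene is an open chain whose conjugated part runs through C1, C3, C4 and C8, with C8 as an unsubstituted methylene end. The partner in both members is the same alkyne, with its triple bond between C9 and C2 and a cyano group on each of these carbons. Two bonds form: C8-C9 joins the methylene end to one alkyne carbon, and C1-C2 joins the substituted end to the other. No bond breaks outright as drawn. C3-C1 and C8-C4 each drop to a single bond, C4-C3 rises to a double bond, and C9-C2 drops to a double bond. Each product is a ring of six carbons in the order C1, C3, C4, C8, C9, C2. In it, C8 is a ring methylene, the two cyano groups stand on neighbouring ring carbons, and C1 is a stereocentre holding the varied group.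

Every barrier below is an electronic energy in the gas phase; a barrier means, for both members, the height above the separated molecules; at 1.0 kcal/mol or less a gap counts as too close to call; the energies at both levels rest on the geometries optimised at B3LYP-D3(BJ)/def2-SVP.

At B3LYP/def2-SVP one finds a barrier of 17.9 kcal/mol for the methyl member and of 19.4 kcal/mol for the methoxymethyl member: the methyl member has the lower barrier, by 1.5 kcal/mol.

At B3LYP-D3(BJ)/def2-SVP, the methyl member has a barrier of 8.7 kcal/mol and the methoxymethyl member one of 9.0 kcal/mol, a gap of 0.3 kcal/mol: too close to call.

Between B3LYP/def2-SVP and B3LYP-D3(BJ)/def2-SVP the two barriers move by -9.2 kcal/mol (the methyl member) and -10.4 kcal/mol (the methoxymethyl member): the gap (the methoxymethyl member's barrier less the methyl member's) goes from +1.5 kcal/mol to +0.3 kcal/mol and so moves by 1.2 kcal/mol.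

Over 67 counted pairs, made of 89 reactions of this class, a single barrier moves by a median of 8.7 kcal/mol, the gap of a pair by a median of 0.3 kcal/mol, signs left aside; eight of ten gaps stay within 0.9 kcal/mol; of the 44 pairs whose gap is called at B3LYP/def2-SVP, the order at B3LYP-D3(BJ)/def2-SVP is the same in 41, the reverse in none and too close to call in 3; this pair is one of those counted.

Turning to a further pair of the class, the gap at B3LYP/def2-SVP stands for the gap at B3LYP-D3(BJ)/def2-SVP, give or take 0.9 kcal/mol in eight cases of ten; a single barrier is another matter: its median move, 8.7 kcal/mol, is at least twice the gap's, 0.3 kcal/mol; the 0.9 kcal/mol comes from the spread of the gaps' moves and says nothing of the error of either level.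

Here the gap moves by 1.2 kcal/mol, which is beyond the allowance of 0.9 kcal/mol; the methyl member has the lower barrier at B3LYP/def2-SVP; at B3LYP-D3(BJ)/def2-SVP the two are too close to call.

How often such an estimate holds was counted on some computed cases of the class; for further cases it may hold less often.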